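In `[Cl:9][C:2][Cl:3].CC(C)(c1cccc(F)c1)[C:6]#[CH:5]>>CC(C)(c1cccc(F)c1)[C:6]1=[CH:5][C@@:2]1([Cl:9])[Cl:3]` you have two bonds to make, C2-C5 and C2-C6. The step drawn here, read from left to right, is an addition of a singlet carbene to an alkyne (a cyclopropene forms). And what has to be broken? No pair of atoms comes apart: C5-C6, a triple bond on the left side, drops to a double bond on the right side.

Take the left side one molecule at a time. What is `[Cl:9][C:2][Cl:3]`? It is dichlorocarbene: one carbon atom, C2, bearing two chlorine atoms, Cl3 and Cl9. C2 is the atom that receives both new bonds. Count the bonds at C2: two on the left side, four on the right. What is `[CH:5]#[C:6]C(C)(C)c1cccc(F)c1`? It is a terminal alkyne. C5 is the end of the triple bond and carries a hydrogen atom. C6 carries a quaternary carbon, which bears two methyl groups and a benzene ring, and that ring has a fluorine atom meta to the quaternary carbon. The two ends of C5-C6 carry different groups, but C2 bonds to both ends, so the drawing leaves no question of which end it attaches to.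

Now the right side. Where you had two molecules, you have one, `CC(C)([C:6]1=[CH:5][C:2]1([Cl:9])[Cl:3])c1cccc(F)c1`, and no fragment leaves. Every atom is drawn without a formal charge on both sides. The product contains a three-membered ring made of carbon atoms alone. Which atom is which in that ring? C5 and C6 are its two alkene carbons, and C2 is its saturated carbon, the one with the two chlorine atoms.

Both reaction energies are differences between the separate, relaxed molecules of the two sides, product side less reactant side; the level is B3LYP-D3(BJ)/def2-SVP in the gas phase, for geometries and harmonic frequencies too; the class is one in which two molecules become one. The correction of this step is +3.7 kcal/mol: its reaction energy is -74.5 kcal/mol in electronic energy and -70.8 kcal/mol with zero-point energy. Joining two molecules into one turns part of their free motion into vibrations; each vibration holds zero-point energy even at absolute zero, and the product side carries more of that energy. Over all 22,029 computed steps in which two molecules become one, whatever their class, none larger than 28 non-hydrogen atoms, the corrections centre on a median of +4.5 kcal/mol, with four in five between +3.4 kcal/mol and +5.6 kcal/mol; so a step of no known class is estimated by its electronic reaction energy plus 4.5 kcal/mol, with 1.1 kcal/mol as the margin. That margin comes from the classes counted, most of them cycloadditions, and holds less often outside them. Narrowed to this class (239 counted steps) the median correction is +3.7 kcal/mol and four in five fall between +3.4 kcal/mol and +3.9 kcal/mol; this step lies inside that range. On a further step of the class the estimate of the reaction energy with zero-point energy is its electronic reaction energy plus 3.7 kcal/mol, give or take 0.3 kcal/mol, as far as that range reaches from the median; the two margins come from how far the corrections scatter; the error of the level itself is in neither. Here the rule by the count of molecules yields -70.0 kcal/mol and the calculation -70.8 kcal/mol: a gap of 0.8 kcal/mol, inside that rule's margin of 1.1 kcal/mol. The class's rule on this step: -74.5 kcal/mol plus 3.7 kcal/mol gives -70.8 kcal/mol, which is the computed value to the tenth; of the two the class's rule lands nearer. B3LYP-D3(BJ)/def2-SVP puts this step's electronic reaction energy too low: on the same geometries ωB97M-V/def2-TZVP gives -68.3 kcal/mol.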